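`C[C@@:2](C1OCCO1)([CH2:6][CH:7]=[CH2:1])[CH:8]=[CH2:5]>>C/[C:2](C1OCCO1)=[CH:8]\[CH2:5][CH2:1][CH:7]=[CH2:6]`

`C[C@:2](C(F)(F)C(F)(F)F)([CH2:6][CH:7]=[CH2:1])[CH:8]=[CH2:5]>>C/[C:2](C(F)(F)C(F)(F)F)=[CH:8]\[CH2:5][CH2:1][CH:7]=[CH2:6]`

The two reactions shown share their class: either one, taken from left to right as drawn, is a Cope rearrangement.

The 1,3-dioxolan-2-yl member and the pentafluoroethyl member rearrange the same six labelled carbons, C1, C7, C6, C2, C8 and C5, and in both a methyl group stands on C2 on each side of the arrow. The left-hand side of each reaction is a molecule in which C2 is a quaternary carbon: it bears that methyl group, the varied group, a vinyl group made up of C8 and C5, and an allyl group joined through C6, with its double bond between C7 and C1. The right-hand side is an isomer with a new bond, C1-C5, which forms, while C6-C2 breaks. C7-C6 rises to a double bond, and so does C2-C8. C1-C7 drops to a single bond, and so does C8-C5. The one group that is changed stands on C2. In the 1,3-dioxolan-2-yl member it is a five-membered ring with two oxygen atoms, attached through the carbon between them. In the pentafluoroethyl member it is a two-carbon chain carrying five fluorine atoms. On the left-hand side this group sits on an atom of the C6-C2 bond, and on the right-hand side on an atom of the C2-C8 double bond.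

Lower means further towards the negative; at 1.0 kcal/mol or less apart, two reaction energies are too close to call; the reaction energies compared are electronic ones, for the gas phase; reactants and products keep the structures optimised at B3LYP-D3(BJ)/def2-SVP, at whichever level their energy is computed; right-hand side less left-hand side, taken between the reactant and the product, each at its lowest located minimum: that is either member's reaction energy.

For the reaction energy at B3LYP-D3(BJ)/def2-SVP the calculation returns -1.0 kcal/mol for the 1,3-dioxolan-2-yl member and -4.6 kcal/mol for the pentafluoroethyl member; the difference comes to 3.6 kcal/mol, and the lower value belongs to the pentafluoroethyl member.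

At ωB97M-V/def2-TZVP, 0.3 kcal/mol is computed as the reaction energy of the 1,3-dioxolan-2-yl member, -3.9 kcal/mol as that of the pentafluoroethyl member; the difference comes to 4.2 kcal/mol, and the lower value belongs to the pentafluoroethyl member.

Subtracting the 1,3-dioxolan-2-yl member's reaction energy from the pentafluoroethyl member's gives the energy of a formal exchange: the pentafluoroethyl member's reaction forwards, the 1,3-dioxolan-2-yl member's backwards.

The shifts from B3LYP-D3(BJ)/def2-SVP to ωB97M-V/def2-TZVP are +1.3 kcal/mol (the 1,3-dioxolan-2-yl member) and +0.7 kcal/mol (the pentafluoroethyl member): the difference goes from -3.6 kcal/mol to -4.2 kcal/mol, a change of 0.6 kcal/mol.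

Within the class (249 counted pairs from 192 reactions), one reaction energy shifts by 1.7 kcal/mol and a pair's difference by 0.7 kcal/mol (median sizes); in eight pairs out of ten the difference changes by 1.3 kcal/mol at most; a lower member can be named at B3LYP-D3(BJ)/def2-SVP in 184 pairs: at ωB97M-V/def2-TZVP the same member is lower in 155, the other in none, and the call is too close in 29; this pair was itself counted.

Looking ahead to the next pair of this class, the difference at B3LYP-D3(BJ)/def2-SVP serves as the estimate at ωB97M-V/def2-TZVP, to within 1.3 kcal/mol eight times out of ten; in 155 of the 184 ranked pairs the lower member stays the same; for a single reaction energy the median shift is 1.7 kcal/mol, two times the difference's 0.7 kcal/mol or more; the accuracy of either level is not what these counts test.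

For this pair the rule is off by 0.6 kcal/mol, a miss within the 1.3 kcal/mol that covers eight pairs in ten; and the pentafluoroethyl member keeps the lower reaction energy from B3LYP-D3(BJ)/def2-SVP to ωB97M-V/def2-TZVP.

How often such an estimate holds was counted on some computed cases of the class; for further cases it may hold less often.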